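`O=C(C(F)(F)F)[C:1]1=[CH:4][CH2:5][CH2:6]1>>O=C(C(F)(F)F)[C:1]([CH:4]=[CH2:5])=[CH2:6]`

`Fc1cc(F)cc([C:1]2=[CH:4][CH2:5][CH2:6]2)c1>>Fc1cc(F)cc([C:1]([CH:4]=[CH2:5])=[CH2:6])c1`

Read from left to right, both reactions drawn here are of one class: each is an electrocyclic ring opening of a cyclobutene.

The trifluoroacetyl member and the 3,5-difluorophenyl member share one four-membered carbon ring, made of C1, C4, C5 and C6, with a double bond between C1 and C4 and two methylene carbons, C5 and C6, joined to each other. In both, C4 carries one hydrogen and C1 carries the substituent. The reactant of the trifluoroacetyl member is a ketone: its carbonyl carbon is bonded to C1 and bears a trifluoromethyl group. In the reactant of the 3,5-difluorophenyl member, C1 is bonded to a benzene ring with two fluorine atoms, each separated from the attachment carbon by one ring carbon. In each reaction C5-C6 breaks, and no bond forms between atoms that were unbonded. C4-C1 drops to a single bond, while C5-C4 and C1-C6 each rise to a double bond. The one group that is changed sits on C1, a reacting atom bonded to C6, an end of the bond that breaks. Each product is an open-chain conjugated diene with methylene ends at C5 and C6 and the substituent on C1, an inner carbon of the diene.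

The numbers compared are electronic energies in the gas phase; for either member a barrier is the height above the reactant at its lowest located minimum; each structure is the one optimised at B3LYP-D3(BJ)/def2-SVP, whatever the level of its energy; a gap is called only where it is larger than 1.0 kcal/mol. For the trifluoroacetyl member the barrier at B3LYP-D3(BJ)/def2-SVP is 34.1 kcal/mol, for the 3,5-difluorophenyl member it is 35.5 kcal/mol; the gap is 1.4 kcal/mol, and the lower barrier is the trifluoroacetyl member's. At ωB97M-V/def2-TZVP the barrier is 36.1 kcal/mol for the trifluoroacetyl member and 37.2 kcal/mol for the 3,5-difluorophenyl member; the gap is 1.1 kcal/mol, and the lower barrier is the trifluoroacetyl member's. Between B3LYP-D3(BJ)/def2-SVP and ωB97M-V/def2-TZVP the two barriers move by +2.0 kcal/mol (the trifluoroacetyl member) and +1.7 kcal/mol (the 3,5-difluorophenyl member); the 3,5-difluorophenyl member's barrier less the trifluoroacetyl member's makes a gap of +1.4 kcal/mol before the change and of +1.1 kcal/mol after, a move of 0.3 kcal/mol. Over 177 counted pairs, made of 120 reactions of this class, the same change of level moves a barrier by 2.3 kcal/mol in the median and a pair's gap by 0.3 kcal/mol, sizes without sign; eight of ten gaps move by 1.1 kcal/mol or less; among the 110 pairs with a called gap at B3LYP-D3(BJ)/def2-SVP the order is the same at ωB97M-V/def2-TZVP for 99, the other way round for none and too close to call for 11; the count holds this pair too. When a further pair of the class is taken up, the gap at ωB97M-V/def2-TZVP is usually found within 1.1 kcal/mol of the gap at B3LYP-D3(BJ)/def2-SVP; a single barrier is another matter: its median move, 2.3 kcal/mol, is at least twice the gap's, 0.3 kcal/mol; these numbers are on the change of level alone, not on how true either level is. The gap of this pair moves by 0.3 kcal/mol, which lies within the 1.1 kcal/mol of eight in ten; and the order stands: the lower barrier is the trifluoroacetyl member's at B3LYP-D3(BJ)/def2-SVP and at ωB97M-V/def2-TZVP.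

How often such an estimate holds was counted on some computed cases of the class; for further cases it may hold less often.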